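The forecaster pictured the five-membered ring in `O=C(C(F)(F)F)[C:5]1=[CH:8][C@H:1](c2ccccc2)[S:2](=O)(=O)[CH2:6]1>>O=C(C(F)(F)F)[C:5](/[CH:8]=[CH:1]/c1ccccc1)=[CH2:6].O=[S:2]=O` opening as both of its bonds to sulfur stretched in one event. The step drawn here, read from left to right, is a cheletropic loss of sulfur dioxide from a 3-sulfolene to a diene. Reading the drawing, S2 carries two oxygens and is bonded to C1 and C6. C1 bears the phenyl group, C6 is a methylene end, and C5 bears the trifluoroacetyl group. C5 and C8 share the ring double bond. On the product side, C1-C8 rises to a double bond and C5-C6 rises to a double bond. C8-C5 drops to a single bond, and S2 leaves with its two oxygens as sulfur dioxide.

The forecaster reasoned that the phenyl group on C1 could spread out the partial radical or carbanionic character that would build up as the bond to S2 lengthened. C1-S2 should therefore stand noticeably longer than C6-S2 at the transition state. The forecaster expected the trifluoroacetyl group to help the diene through conjugation in the product but to do little for the breaking bond at C6. That bond should therefore trail its partner. The forecaster judged that the phenyl group and the extended conjugation of the diene should bring the cost under that of an unsubstituted ring. The forecaster argued that the step should not be strongly downhill on electronic energy alone. The saddle point should therefore sit roughly midway along the path, with both bonds to sulfur already well stretched.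

Now to the calculation. The optimised reactant starts with a C1-S2 distance of 1.89 Å at the reactant end of the path and a C6-S2 distance of 1.84 Å. The saddle point carries a single imaginary frequency of 194i cm-1. Its geometry has a C1-S2 distance of 2.52 Å at the transition state; the forecast of 2.55 Å for C1-S2 came out 0.03 Å too long, which counts as a hit. The methylene side comes with a C6-S2 distance of 2.12 Å. The forecast of 2.25 Å for C6-S2 came out 0.13 Å too long, which counts as a hit. Of the stretching of the two breaking bonds in the imaginary mode, C6-S2 makes up 66%.

Next comes the question of how far each bond has travelled, and here bond orders are Wiberg bond orders in the IAO basis and charges are IAO charges, at B3LYP-D3(BJ)/def2-SVP. The bond order of C1-S2 at the transition state, 0.23, is smaller than that of C6-S2, 0.47. C1-S2 has made 69% of its change in bond order at the transition state, and C6-S2 has made 37% of its change in bond order. In the carbon chain the same structure has a C1-C8 bond order of 1.38, a C5-C6 bond order of 1.25 and a C8-C5 bond order of 1.43. The sulfur atom has a charge of 1.89 e on S2 at the reactant end of the path and a charge of 1.53 e on S2 at the transition state. Along the path the bonds change in one stage, and along the path C6-S2 lags behind C1-S2. On average the two breaking bonds stand at 53% of their change in bond order at the transition state, with a synchronicity of 0.70 at the transition state. The blind forecast that the transition state would be central holds: the saddle point is central.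

That leaves the energy of the step. Here barriers are counted from the minimum at the reactant end of the path; unless something else is named they are given in electronic energy, in the gas phase, at ωB97X-D/def2-TZVP//B3LYP-D3(BJ)/def2-SVP. The two ends of the path are separated by a reaction energy of 12.0 kcal/mol in electronic energy between the minima at the two ends of the path at ωB97X-D/def2-TZVP//B3LYP-D3(BJ)/def2-SVP in the gas phase. The climb to the saddle point comes to a barrier of 27.8 kcal/mol in electronic energy above the minimum at the reactant end of the path at ωB97X-D/def2-TZVP//B3LYP-D3(BJ)/def2-SVP in the gas phase; the blind forecast of 31.0 kcal/mol for the barrier in electronic energy above the minimum at the reactant end of the path at ωB97X-D/def2-TZVP//B3LYP-D3(BJ)/def2-SVP in the gas phase came out 3.2 kcal/mol too high.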